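The reactant `C[C:6](C)([CH:7]=O)[C@@H:4](N)O` has a quaternary carbon, C6, at its middle. C6 carries two methyl groups, the aldehyde carbon C7 and the carbon C4. C4 in turn holds an amino group, a hydroxyl group and the hydrogen H4. C7 is the carbon of a formyl group, with its own hydrogen and a doubly bonded oxygen.

The products are `C[C:6](C)=[C:4](N)O` and `[CH2:7]=O`. Reading one side against the other gives the list of changes. C7-H4 forms. C4-H4 breaks. C6-C7 breaks. C6-C4 rises to a double bond. The atoms H4, C4, C6 and C7 make up a ring of four atoms at the transition state, and the hydrogen crosses that ring from one carbon to the other while the formyl carbon leaves as part of formaldehyde.

Three things are open. Does the hydrogen leave C4 as it arrives at C7, or is there a gap between the two events? When does the carbon-carbon bond to the formyl group give way? And where on the path, and at what energy, does the saddle point lie?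

Two conventions come before the path itself: energies are given in electronic energy at B3LYP-D3(BJ)/def2-SVP in the gas phase, unless something else is named, and a barrier is counted from the minimum at the reactant end of the path; and the bond orders are of Wiberg's kind, in the IAO basis.

Start at the reactant end and look at where H4 stands relative to its two carbon partners, and at the link between C6 and C7. In the calculation, 2% into the stretch of the path in which the bonds change, the electronic energy at B3LYP-D3(BJ)/def2-SVP in the gas phase stands at 23.7 kcal/mol above the minimum at the reactant end of the path; C7-H4 is 1.87 Å long (bond order 0.05), C4-H4 is 1.13 Å long (0.86), C6-C7 is 1.55 Å long (0.92).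

What of the two bonds to the hydrogen as the path goes on? As for the transfer, along the path C4-H4 and C7-H4 change together.

And the third bond, the one that ties the formyl carbon to the quaternary centre? Here the calculation finds that along the path C6-C7 lags behind C4-H4.

Where is the top of the path? On the scale of the bond changes, the transition state lies at 32% of the stretch of the path in which the bonds change.

How high is it? The climb comes out as a barrier of 56.6 kcal/mol in electronic energy above the minimum at the reactant end of the path at B3LYP-D3(BJ)/def2-SVP in the gas phase. On the same geometries, a second treatment of the energy yields a barrier of 62.5 kcal/mol in electronic energy above the minimum at the reactant end of the path at ωB97M-V/def2-TZVP//B3LYP-D3(BJ)/def2-SVP in the gas phase.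

The last thing to look at lies beyond the saddle point: the place of the hydrogen between C4 and C7, and the state of the bond that still ties the nascent formaldehyde to C6. There, 49% into the stretch of the path in which the bonds change, the electronic energy at B3LYP-D3(BJ)/def2-SVP in the gas phase stands at 49.5 kcal/mol above the minimum at the reactant end of the path; C7-H4 is 1.16 Å long (bond order 0.85), C4-H4 is 2.07 Å long (0.02), C6-C7 is 1.72 Å long (0.65).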